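`C[C:1]1(C)[N:2]=[N:5][C:6](CC#N)(CC#N)[S:3]1`

Two methyl groups stand on C1 and two cyanomethyl groups on C6, and each of these carbons is bonded to S3 and to one nitrogen: `C[C:1]1(C)[N:2]=[N:5][C:6](CC#N)(CC#N)[S:3]1>>C[C:1](C)=[S+:3][C-:6](CC#N)CC#N.[N:2]#[N:5]`. As drawn, from left to right, this step is a loss of dinitrogen from a 2,5-dihydro-1,3,4-thiadiazole to a reactive thiocarbonyl ylide, which goes on to a thiirane in the Barton-Kellogg olefination.

What is the reactant? It is a five-membered ring of two carbons, two nitrogens and one sulfur, with a double bond between the two nitrogens. Neither ring carbon bears a hydrogen. A methylene carbon stands between C6 and each cyano group.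

Which bonds break? Two do, C1-N2 and N5-C6, in the same step as drawn. Each joins a ring carbon to a nitrogen, and N2 and N5 leave as one molecule.

What remains of the ring? An open chain remains, with S3 between C1 and C6. C1-S3 rises to a double bond, and S3 carries a formal positive charge. C6 carries a formal negative charge. The two formal charges cancel, so the ylide is neutral overall.

What becomes of the nitrogen pair? N2-N5, drawn double in the ring, is a triple bond in `N#N`.

Each barrier stands above the reactant at its lowest located minimum; a solvent model enters by single points alone, on the geometries optimised in the gas phase; barriers are told in electronic energy, at B3LYP-D3(BJ)/def2-SVP. The barrier of this step is 32.4 kcal/mol in a conductor-like polarizable continuum model of acetonitrile, 32.9 kcal/mol in the SMD (solvation model based on density) continuum model of acetonitrile: the change of model shifts the barrier by +0.5 kcal/mol. Across the 33 steps counted in this class, the median shift of the barrier is +0.9 kcal/mol; eight of ten lie between +0.4 kcal/mol and +1.2 kcal/mol; this step belongs to those counted and lies within that span. As for a further step of this class, the estimate of the barrier in the SMD model of acetonitrile is the value in the conductor-like model of acetonitrile plus 0.9 kcal/mol; that estimate has a margin of 0.5 kcal/mol, the farthest that the span runs from its median; such a margin leaves each model's own error aside; more than half of the median shift is margin here (0.5 kcal/mol of 0.9 kcal/mol): the direction carries to a further step, the size much less so. On the present step 32.4 kcal/mol plus 0.9 kcal/mol comes out at 33.3 kcal/mol; in the SMD model of acetonitrile the calculation finds 32.9 kcal/mol, and that leaves 0.4 kcal/mol, inside the margin; without the 0.9 kcal/mol of the rule the gap is 0.5 kcal/mol.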